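Which bonds have to be made and broken in `FC(F)(F)[C:6]#[N+:1][O-:9].CO[C:2]1=[CH:4]CCC1=O>>CO[C@:2]12C(=O)CC[C@H:4]1[O:9][N:1]=[C:6]2C(F)(F)F`, and how firmly can its barrier be stated?

Two bonds have to be made, C6-C2 and O9-C4, and no bond has to be broken outright: C2-C4 drops to a single bond, and C6-N1 goes from a triple bond to a double bond. As drawn, from left to right, this step is a 1,3-dipolar cycloaddition of a nitrile oxide to an alkene.

Take the two molecules in turn. The nitrile oxide is `FC(F)(F)[C:6]#[N+:1][O-:9]`, a chain of C6, N1 and O9. N1 carries the formal positive charge, O9 carries the formal negative charge, and C6 carries a trifluoromethyl group. C6 and O9 are the two ends of that chain, and each end takes up one new bond.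

The alkene is `CO[C:2]1=[CH:4]CCC1=O`, a five-membered carbon ring with a ketone in it. Its double bond is C2-C4. C2 carries a methoxy group and is joined directly to the carbonyl carbon of the ketone. C4 carries one hydrogen and is joined to a ring methylene. The drawing pairs C6 with the methoxy-bearing C2, and O9 with the hydrogen-bearing C4.

The product is `CO[C@:2]12C(=O)CC[C@H:4]1[O:9][N:1]=[C:6]2C(F)(F)F`. New in it is a five-membered ring of C2, C4, O9, N1 and C6, fused to the carbon ring along C2-C4. C2 now bears C6 beside its methoxy group and has no hydrogen. C4 bears O9 and keeps its hydrogen. C6 keeps its trifluoromethyl group, and the formal charges on N1 and O9 are gone. Both C2 and C4 are drawn as stereocentres.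

Both barriers are electronic energies in the gas phase, counted from the separated molecules, on geometries from B3LYP-D3(BJ)/def2-SVP. The barrier of this step: 19.3 kcal/mol at M06-2X/def2-TZVP; 15.7 kcal/mol at ωB97M-V/def2-TZVP; the move, -3.6 kcal/mol. That move has a median of -3.1 kcal/mol in its class (1,453 steps computed alike) and runs from -3.7 kcal/mol to -2.2 kcal/mol in eight of ten: this step lies inside that span. Add the class's median to a barrier at M06-2X/def2-TZVP: in eight of ten or more of these steps the sum lay within 0.9 kcal/mol of the barrier at ωB97M-V/def2-TZVP; on a next step of the class allow for as much. Held against this step: the sum, 16.2 kcal/mol, lies 0.5 kcal/mol from the barrier at ωB97M-V/def2-TZVP, 15.7 kcal/mol: inside the allowance.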